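On seeing the structures, the thought goes straight to the carbonyl bridge: `CO[C:8]1=[C:7](C2CC2)[C@@H:6]2CC[C@H:4]1[C:9]2=[O:3]>>CO[C:8]1=[CH:4]CC[CH:6]=[C:7]1C1CC1.[C-:9]#[O+:3]`. In the reactant C9, with O3 on it, spans C4 and C6 of the ring. That ring also carries a double bond between C7 and C8, with a methoxy group on C8 and a cyclopropyl group on C7. As drawn, from left to right, this step is a cheletropic loss of carbon monoxide from a cyclic ketone to a diene. As drawn, C6-C9 and C4-C9 break, C6-C7 and C8-C4 rise to double bonds, C9-O3 rises to a triple bond, and C7-C8 drops to a single bond.

The forecaster pictured both bonds to the bridge breaking in one motion, with the remaining six-membered ring relaxing into a conjugated diene. These two bonds would have to stretch before carbon monoxide could leave, and the ring would have to flatten. The forecaster expected a barrier that would pay for this stretching and flattening. It expected the two substituents to lower that barrier somewhat, since both should stabilise developing allylic character at the bridgeheads. The forecaster reasoned that lengthening C4-C9 would place radical or cationic character on C4, next to the methoxy-bearing carbon. C4-C9 should thus be the longer of the two at the saddle point, and C6-C9 should be the shorter, beside the carbon with the cyclopropyl group. The forecaster concluded that the transition state should be central, since the two bonds would be only partly broken there.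

How high is the climb? The level is ωB97M-V/def2-TZVP//B3LYP-D3(BJ)/def2-SVP in the gas phase and the energies are given in electronic energy, unless something else is named; a barrier is counted from the minimum at the reactant end of the path. For the climb itself, with the saddle point and the minima on both sides kept as optimised at B3LYP-D3(BJ)/def2-SVP, the barrier in electronic energy above the minimum at the reactant end of the path in the gas phase comes to 34.2 kcal/mol at B3LYP-D3(BJ)/def2-SVP, 35.1 kcal/mol at M06-2X/6-311+G(d,p), 41.0 kcal/mol at PBE0-D3(BJ)/def2-SVP, 42.4 kcal/mol at ωB97X-D/def2-SVP and 37.8 kcal/mol at ωB97M-V/def2-TZVP. The blind forecast of 37.0 kcal/mol for the barrier in electronic energy above the minimum at the reactant end of the path at ωB97M-V/def2-TZVP//B3LYP-D3(BJ)/def2-SVP in the gas phase lies 0.8 kcal/mol under the calculated value and counts as a hit.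

The balance of the step comes out as a reaction energy of 3.2 kcal/mol in electronic energy between the minima at the two ends of the path at ωB97M-V/def2-TZVP//B3LYP-D3(BJ)/def2-SVP in the gas phase. Next comes the question of a continuum around the molecule. Going from the gas phase to a conductor-like polarizable continuum model of toluene at B3LYP-D3(BJ)/def2-SVP, in electronic energy, raises the barrier, counted from the reactant at its lowest located minimum, by 1.1 kcal/mol. Going from the gas phase to a conductor-like polarizable continuum model of acetonitrile at B3LYP-D3(BJ)/def2-SVP, in electronic energy, raises the barrier, counted from the reactant at its lowest located minimum, by 2.0 kcal/mol.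

Now the bonds themselves. The reactant holds its bridge with C6-C9 at 1.54 Å at the reactant end of the path and C4-C9 at 1.55 Å. At the saddle point the optimised structure has C6-C9 at 1.99 Å at the transition state, and the forecast of 2.05 Å for C6-C9 is 0.06 Å longer than the calculated value and counts as a hit. The other bridge bond comes with C4-C9 at 2.18 Å. The forecast of 2.25 Å for C4-C9 is 0.07 Å longer than the calculated value and counts as a hit.

To see how far each bond has changed, a measure is needed: by bond order is meant the Wiberg bond order in the IAO basis, by charge the IAO charge, at B3LYP-D3(BJ)/def2-SVP. The bridge bonds carry a C6-C9 bond order of 0.46 at the transition state and a C4-C9 bond order of 0.36. Around the ring the saddle point shows a C6-C7 bond order of 1.33, a C8-C4 bond order of 1.36 and a C7-C8 bond order of 1.29. The departing carbonyl has a C9-O3 bond order of 2.18. The charges on its carbon give C9 with a charge of 0.40 e at the reactant end of the path and C9 with a charge of 0.17 e at the transition state. Along the path the bonds change in one stage. C6-C9 has made 51% of its change in bond order at the transition state, and C4-C9 has made 62% of its change in bond order. On average the two breaking bonds stand at 56% of their change in bond order. As for the position of the saddle point on the path, the blind forecast that the transition state would be central holds: the saddle point is central.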